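`CC(C)[C:8]([CH:1]=[CH2:3])=[N+:9]=[N-:2]`

Start with the bonds to be made and broken, C3-N2 among them, as you read them in `CC(C)[C:8]([CH:1]=[CH2:3])=[N+:9]=[N-:2]>>CC(C)[C:8]1=[CH:1][CH2:3][N:2]=[N:9]1`. As drawn, from left to right, this step is a 1,5-electrocyclisation of a vinyldiazo compound to a 3H-pyrazole. What do you have on the left? A diazo compound whose chain runs C8, N9, N2, with a formal positive charge on N9 and a formal negative charge on the terminal N2. C8 carries an isopropyl group and the vinyl group, where C1 bears one hydrogen and C3 is the methylene end. Which atoms must meet? N2 and C3, the two ends of a five-atom chain. No bond breaks as drawn. C3-C1 drops to a single bond, C1-C8 rises to a double bond, and C8-N9 drops to a single bond. What is new in the product? C3-N2 closes a five-membered ring, C3 is a methylene between C1 and N2, and the formal charges are gone. Counted from the reactant at its lowest located minimum: electronic energies, gas phase, geometries from B3LYP-D3(BJ)/def2-SVP throughout. The barrier of this step: 25.2 kcal/mol at B3LYP/def2-SVP; 25.3 kcal/mol at B3LYP-D3(BJ)/def2-SVP; the move, +0.1 kcal/mol. Eight of ten of the 65 steps of its class computed alike show a move between -0.7 kcal/mol and -0.1 kcal/mol, with a median of -0.3 kcal/mol: this step lies over the upper end of that span. A small median move, -0.3 kcal/mol: the allowance is what to mind; for a next step of this class computed alike, add the class's median to its barrier at B3LYP/def2-SVP and allow 0.4 kcal/mol either way for the barrier at B3LYP-D3(BJ)/def2-SVP: it held in eight of ten or more of these steps. If nothing is added, this step's barrier at B3LYP/def2-SVP is 0.1 kcal/mol off the one at B3LYP-D3(BJ)/def2-SVP; adding the median gives 24.9 kcal/mol and leaves 0.4 kcal/mol: within the allowance; for this one step adding the median widens the miss; that allowance is the span's longer side from the median: a step can lie beyond the end nearer the median and within the allowance. The 65 steps counted include this step.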